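`c1cncc([C:8](c2cccnc2)=[O+:9][O-:1])c1.C[OH:3]>>C[O:3][C:8](c1cccnc1)(c1cccnc1)[O:9][OH:1]`

`FC(F)(F)[C:8](C(F)(F)F)=[O+:9][O-:1].C[OH:3]>>C[O:3][C:8](C(F)(F)F)(C(F)(F)F)[O:9][OH:1]`

One class holds both reactions shown: taken from left to right as drawn, either one is an addition of the O-H bond of a single water or alcohol molecule across a carbonyl oxide, computed in the gas phase.

The 3-pyridyl member and the trifluoromethyl member share their partner on the left-hand side, methanol, in which O3 carries H3 and a methyl group. They also share the unit that this partner meets: C8 doubly bonded to O9, and O9 singly bonded to O1. O9 bears a formal positive charge and O1 a formal negative charge. Each left-hand side consists of two separate molecules, and each right-hand side of one. Two bonds are new on the right-hand side, C8-O3 and O1-H3. The O3-H3 bond is gone. C8-O9 drops to a single bond, and both formal charges are gone. C8 now carries four single bonds, and O1 ends a hydroperoxy group attached through O9. The one change from member to member is the pair of groups on C8: two 3-pyridyl groups in the 3-pyridyl member, two trifluoromethyl groups in the trifluoromethyl member. On both sides of each reaction, these groups sit directly on C8, an atom whose bonds change. In the 3-pyridyl member, a ring carbon is joined to C8, with one ring carbon between that atom and the ring nitrogen. In the trifluoromethyl member, the carbon joined to C8 carries three fluorine atoms.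

A difference of 1.0 kcal/mol or less is too close to call; above that, the lower reaction energy is the more negative or less positive one; reactants and products keep the structures optimised at B3LYP-D3(BJ)/def2-SVP, at whichever level their energy is computed; only the level changes; the reaction energies stay electronic and in the gas phase; one definition serves both members: right-hand side less left-hand side, taken between the separate, relaxed molecules of the two sides.

Taken at B3LYP-D3(BJ)/def2-SVP, the reaction energy is -41.1 kcal/mol in the 3-pyridyl member's case and -60.3 kcal/mol in the trifluoromethyl member's, so that the trifluoromethyl member lies 19.2 kcal/mol lower.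

The 3-pyridyl member's reaction energy at ωB97M-V/def2-TZVP amounts to -44.8 kcal/mol, the trifluoromethyl member's to -62.8 kcal/mol; the trifluoromethyl member's reaction energy is the lower of the two, by 18.0 kcal/mol.

Run the trifluoromethyl member's reaction forwards and the 3-pyridyl member's backwards, on paper: the energy of that exchange is the trifluoromethyl member's reaction energy less the 3-pyridyl member's.

The 3-pyridyl member's reaction energy shifts by -3.7 kcal/mol between B3LYP-D3(BJ)/def2-SVP and ωB97M-V/def2-TZVP; the trifluoromethyl member's shifts by -2.5 kcal/mol; the difference reads -19.2 kcal/mol at B3LYP-D3(BJ)/def2-SVP and -18.0 kcal/mol at ωB97M-V/def2-TZVP and so changes by 1.2 kcal/mol.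

In this class, where 132 pairs of 95 reactions are counted, this change of level shifts a reaction energy by 1.4 kcal/mol and the difference within a pair by 1.2 kcal/mol, median sizes; in eight pairs out of ten the difference changes by at most 1.9 kcal/mol; a lower member is named at B3LYP-D3(BJ)/def2-SVP in 87 pairs; at ωB97M-V/def2-TZVP that member stays lower in 73, gives way in 1, and the call is too close in 13; this pair is part of that count.

If a further pair from the class is to be judged, the difference at B3LYP-D3(BJ)/def2-SVP serves as the estimate at ωB97M-V/def2-TZVP, to within 1.9 kcal/mol eight times out of ten; the lower member stays the lower in 73 of 87 pairs that can be ranked; one reaction energy alone shifts by 1.4 kcal/mol in the median, more than the 1.2 kcal/mol of a difference but short of double; whether either level is right in itself, these counts do not say.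

Held against that rule, this pair's difference changes by 1.2 kcal/mol, within the rule's 1.9 kcal/mol; the trifluoromethyl member stays the lower member, at B3LYP-D3(BJ)/def2-SVP and at ωB97M-V/def2-TZVP.

How often such an estimate holds was counted on some computed cases of the class; for further cases it may hold less often.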